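Let us put the molecules on the board: the diene `C=CC(=C)C` and the aldehyde `CN(C)C(=O)CC=O`, joined in the reaction as drawn, `C[C:8]([CH:3]=[CH2:5])=[CH2:1].CN(C)C(=O)C[CH:4]=[O:9]>>CN(C)C(=O)C[C@H:4]1[CH2:1][C:8](C)=[CH:3][CH2:5][O:9]1`. We read the diene end by end. C1 and C5 are its two methylene ends, and C8 carries the methyl group. On the aldehyde, C4 carries one hydrogen, the oxygen O9 and a methylene group, and the dimethylcarbamoyl group hangs on that methylene. Now we swap that one group and write the second aldehyde, `[O:9]=[CH:4]Cc1ccoc1`, where a 3-furyl ring hangs on the same methylene. The diene stays as it was. Between the changed group and the reacting atom C4 stands that methylene in both members. Two bonds form, C1-C4 and C5-O9, and the product is a six-membered ring. C8-C3 rises to a double bond, while C1-C8, C3-C5 and C4-O9 each drop to a single bond. We follow the exo path for each member.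

What does the swap do to the barrier? The forecaster reasoned that neither group could conjugate with the carbonyl across the methylene. It argued that anything draining electron density from the aldehyde carbon would bring the barrier down. The forecaster expected the dimethylcarbamoyl group to withdraw through the methylene, and it expected a further stabilization from that group's dipole. The 3-furyl ring should be essentially neutral at that distance. The forecaster expected the dimethylcarbamoyl member to have the lower barrier, and it guessed a definite gap, damped by the saturated carbon in between.

What follows is electronic energy at ωB97M-V/def2-TZVP on geometries from B3LYP-D3(BJ)/def2-SVP in the gas phase, with each barrier counted from the separated molecules, wherever nothing else is named. The blind forecast that the dimethylcarbamoyl member would have the lower barrier holds: the barrier in electronic energy above the separated molecules at ωB97M-V/def2-TZVP//B3LYP-D3(BJ)/def2-SVP in the gas phase for the dimethylcarbamoyl member, 22.8 kcal/mol, is lower than that for the 3-furyl member, 24.7 kcal/mol. On the size of the separation, the blind forecast of 1.5 kcal/mol for the gap by which the dimethylcarbamoyl member would lie below the other, both barriers taken in electronic energy above the separated molecules at ωB97M-V/def2-TZVP//B3LYP-D3(BJ)/def2-SVP in the gas phase, came out 0.4 kcal/mol too small, which counts as a hit. For the swap of dimethylcarbamoyl to 3-furyl, the barrier in electronic energy above the separated molecules at ωB97M-V/def2-TZVP//B3LYP-D3(BJ)/def2-SVP in the gas phase of the 3-furyl member lies 1.9 kcal/mol above that of the dimethylcarbamoyl member.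

Now we turn to the transition states and take the two new bonds one at a time. C4 is the reacting atom beside the methylene, so we ask about C1-C4, then about C5-O9. Bond orders are Wiberg bond orders in the IAO basis, at B3LYP-D3(BJ)/def2-SVP. At the transition state of the dimethylcarbamoyl member, C5-O9 is less advanced than C1-C4. Turning to the furan side of the board, at the transition state of the 3-furyl member, C5-O9 is less advanced than C1-C4. Setting the two members side by side, the two members are about the same in the mean share of their change in bond order that the two forming bonds have made, the share of its change in bond order that C1-C4 has made, the share of its change in bond order that C5-O9 has made and the synchronicity, all at the transition state. On the place of the saddle point along the path, the transition state is central in both members. Where the step ends, the reaction energy in electronic energy between the separate, relaxed molecules of the two sides at ωB97M-V/def2-TZVP//B3LYP-D3(BJ)/def2-SVP in the gas phase for the dimethylcarbamoyl member, -29.0 kcal/mol, and that for the 3-furyl member, -28.4 kcal/mol, are about the same. Finally, the barrier in electronic energy above the separated molecules at B3LYP-D3(BJ)/def2-SVP in the gas phase for the 3-furyl member, 19.3 kcal/mol, is higher than that for the dimethylcarbamoyl member, 16.4 kcal/mol.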